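The forecaster could see the drawing of the reaction and which bonds change. What it could not see was any computed energy or distance. The reaction as drawn is `C1C[C:8](=[CH2:1])[C:5]1=[CH2:3].Fc1cccc([CH:6]=[O:9])c1>>Fc1cccc([C@@H:6]2[CH2:3][C:5]3=[C:8](CC3)[CH2:1][O:9]2)c1`. The step drawn here, read from left to right, is a hetero-Diels-Alder reaction of a diene with a heterodienophile. Partner A is `[CH2:3]=[C:5]1CC[C:8]1=[CH2:1]`, which bears C1, C3, C5 and C8, and partner B is `[O:9]=[CH:6]c1cccc(F)c1`, which bears C6 and O9.

Reading the drawing, the two methylene ends C1 and C3 sit on neighbouring carbons of a four-membered ring, C8 and C5. C6 is the aldehyde carbon, it carries the fluorinated benzene ring, and O9 is the aldehyde oxygen. Two bonds form, C3-C6 and C1-O9. C5-C8 rises to a double bond, while C3-C5, C8-C1 and C6-O9 each drop to a single bond. The product has a six-membered ring holding O9, and that ring shares C5 and C8 with the four-membered ring.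

The forecaster reasoned that the four-membered ring locked the diene in its reactive arrangement. The forecaster judged that the diene lacked electronic activation. The forecaster expected a weak partner in the aldehyde carbonyl with no acid to polarize it. The forecaster concluded that these points would set the height of the barrier. On the new bonds, the forecaster reasoned that the carbon end of the carbonyl group was the more electrophilic atom. The carbon-carbon bond should be fairly advanced at the transition state, and C1-O9 should be noticeably longer. The forecaster thought that both partial bonds would be inside van der Waals contact yet still short of their final lengths. The diene should have only partly rehybridized, and the forecaster pictured a central transition state.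

Now to the calculation, and to the height of the climb. The setting, unless another is named: electronic energy, ωB97M-V/def2-TZVP//B3LYP-D3(BJ)/def2-SVP, the gas phase, with a barrier measured from the separated molecules. Over the whole step the balance is a -20.9 kcal/mol reaction energy between the separate, relaxed molecules of the two sides, in electronic energy at ωB97M-V/def2-TZVP//B3LYP-D3(BJ)/def2-SVP in the gas phase. Level after level on the same structures (the saddle point and the minima on both sides, from B3LYP-D3(BJ)/def2-SVP), the barrier in electronic energy above the separated molecules in the gas phase reads 21.5 kcal/mol at B3LYP-D3(BJ)/def2-SVP, 22.6 kcal/mol at M06-2X/6-31G(d), 24.8 kcal/mol at ωB97X-D/def2-SVP, 27.8 kcal/mol at ωB97X-D/def2-TZVP and 26.5 kcal/mol at ωB97M-V/def2-TZVP. The blind forecast of 24.0 kcal/mol for the barrier in electronic energy above the separated molecules at ωB97M-V/def2-TZVP//B3LYP-D3(BJ)/def2-SVP in the gas phase was 2.5 kcal/mol too low.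

Then the medium: at B3LYP-D3(BJ)/def2-SVP, in electronic energy, the SMD (solvation model based on density) continuum model of toluene in place of the gas phase moves the barrier, counted from the separated molecules, by 0.6 kcal/mol: the two values count as about the same. With a different setting again, at B3LYP-D3(BJ)/def2-SVP, in electronic energy, a conductor-like polarizable continuum model of acetonitrile in place of the gas phase raises the barrier, counted from the separated molecules, by 1.3 kcal/mol.

For the separate partners the calculation has the HOMO of partner A at -6.2 eV at B3LYP-D3(BJ)/def2-SVP and the LUMO of partner B at -2.1 eV at B3LYP-D3(BJ)/def2-SVP. The gap from the HOMO of partner A to the LUMO of partner B at B3LYP-D3(BJ)/def2-SVP, 4.1 eV, is smaller than the gap from the HOMO of partner B to the LUMO of partner A at B3LYP-D3(BJ)/def2-SVP, 6.2 eV.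

At the transition state the reacting atoms form a ring of six atoms, and the shape is exo. Start with the carbon-carbon bond, where the optimised structure has C3-C6 at 2.08 Å at the transition state. The forecast of 2.05 Å for C3-C6 was 0.03 Å too short, which counts as a hit. On the oxygen side the saddle point has C1-O9 at 1.92 Å. The forecast of 2.30 Å for C1-O9 was 0.38 Å too long. In the product the same two bonds show C3-C6 at 1.55 Å at the product end of the path and C1-O9 at 1.42 Å.

A word on the yardstick for what comes next: the bond orders are of Wiberg's kind, in the IAO basis and the charges are IAO charges, at B3LYP-D3(BJ)/def2-SVP. Between the partners, partner A has given up 0.24 e of charge at the transition state, and partner B has taken up 0.24 e of charge at the transition state. The new bonds show a bond order of 0.47 for C3-C6 at the transition state and a bond order of 0.44 for C1-O9. In the old diene framework the figures are a bond order of 1.39 for C5-C8, a bond order of 1.38 for C3-C5 and a bond order of 1.38 for C8-C1. For the carbonyl bond the calculation has a bond order of 1.38 for C6-O9.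

How far have the new bonds come? C3-C6 has covered 49% of the way to its product bond order, and C1-O9 has covered 46% of the way to its product bond order. The two forming bonds have made 47% of their change in bond order on average. The blind forecast that the transition state would be central holds: the saddle point is central.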